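In `C=C/[CH:5]=[N+:7](/C)[O-:2].FC(F)(F)[C:4]#[N:1]>>C=C[C@@H:5]1[N:7](C)[O:2][C:4](C(F)(F)F)=[N:1]1` the bonds to be made are C5-N1 and O2-C4. As drawn, from left to right, this step is a 1,3-dipolar cycloaddition of a nitrone to a cyano group. No bond is drawn as broken outright: C5-N7 drops to a single bond, and the triple bond N1-C4 becomes a double bond. The nitrone is drawn with a positive formal charge on N7 and a negative one on O2. N7 is bonded to O2, to a methyl group and, by the double bond, to C5. C5 carries one hydrogen and a vinyl group. The other molecule is trifluoroacetonitrile, in which C4 bears the trifluoromethyl group and N1 is a terminal nitrogen with no substituent. The product is drawn without formal charges, as a five-membered ring that runs C5, N7, O2, C4, N1 and back to C5. In that ring N7 has three single bonds, to C5, to O2 and to its methyl group. C4 is bonded to O2, to N1 and to the trifluoromethyl group. C5 is now a stereocentre, drawn with one defined configuration, and its four neighbours are N1, N7, the vinyl group and hydrogen. Every barrier here is an electronic energy at B3LYP-D3(BJ)/def2-SVP; the zero of every barrier is the separated molecules; a solvent model enters by single points alone, on the geometries optimised in the gas phase. This step has a barrier of 5.5 kcal/mol in the gas phase and one of 6.3 kcal/mol in a conductor-like polarizable continuum model of acetonitrile; that makes a shift of +0.8 kcal/mol. Taking the 56 counted steps of the class together, the shift of the barrier has +4.1 kcal/mol as its median and +1.6 kcal/mol to +6.2 kcal/mol as the span of eight in ten; this step is one of the counted; it lies below that span. When a further step of the class is taken up, the barrier in the conductor-like model of acetonitrile is estimated as the one in the gas phase plus 4.1 kcal/mol; the margin that goes with the estimate is 2.5 kcal/mol, the span's greatest distance from the median; the margin is as wide as the shift scatters in the class and says nothing of a model's accuracy; with 2.5 kcal/mol of margin on 4.1 kcal/mol, eight cases of ten share the sign of the shift, while its size runs from +1.6 kcal/mol to +6.2 kcal/mol. Worked through for this step, 5.5 kcal/mol plus 4.1 kcal/mol equals 9.6 kcal/mol, and the calculation in the conductor-like model of acetonitrile has 6.3 kcal/mol, so that 3.3 kcal/mol lies between the two, outside the margin; the barrier in the gas phase, left as it is, lies 0.8 kcal/mol from the value computed in the conductor-like model of acetonitrile: nearer than the rule's estimate.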